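Student: How high is the barrier when `[OH:4][C@H:5]1C[C@H]2O[C@@H:8]12` opens to `O=CC[C@@H]1CO1`, and what does the transition state look like?

Let us start where a forecaster started who saw only the two structures. On first sight the forecaster reasoned that the four reacting atoms would have to close into a small cyclic array, with the hydrogen crossing from the oxygen to a carbon. The forecaster argued that a hydrogen shift through so small a ring lacks the orbital pathway of a six-centre process and should therefore be costly. The forecaster thought that two things would soften the cost. It reasoned that opening the bicycle would release energy stored in the fused rings. It reasoned also that the growing carbonyl group at C5 would be stabilised as the hydrogen leaves the oxygen, and that the neighbouring epoxide oxygen could tolerate some carbanion character on C8. From this balance the forecaster guessed its barrier. For the geometry, the forecaster expected the carbon-carbon bond to be stretched beyond its normal length, since the hydrogen could reach C8 only once the two carbons had moved apart and C5 had begun to flatten. The bond from oxygen to hydrogen was expected to be partly broken, with the hydrogen roughly midway between its two partners. The forecaster judged that the release from ring opening would be offset by the difficulty of the shift, so that the transition state should be central.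

Now read the structures yourself before any number comes in. The whole change is `C1[C@H]2O[C@H:8]2[C@H:5]1[OH:4]>>C([C@H]1O[CH2:8]1)[CH:5]=[O:4]`. The hydroxyl group sits on C5, and C5 is joined to the epoxide carbon C8. In the product O4-H4 is broken and C5-C8 is broken, so the carbocycle is open. The bond C8-H4 is formed, and O4-C5 rises to a double bond, which gives the aldehyde. The three-membered epoxide ring stays as it was. At the transition state the reacting atoms O4, H4, C8 and C5 form a ring of four atoms.

The next question is how far the atoms have moved at that point. Take the carbon-carbon bond. The optimised structures have C5-C8 at 1.54 Å at the reactant end of the path and C5-C8 at 1.96 Å at the transition state. On this distance, the forecast of 2.10 Å for C5-C8 was 0.14 Å too long, which counts as a hit. Then the bond that gives up the hydrogen. The calculation finds O4-H4 at 0.97 Å at the reactant end of the path and O4-H4 at 1.26 Å at the transition state. The forecast of 1.30 Å for O4-H4 was 0.04 Å too long, which counts as a hit. The hydrogen's new partner is C8, and the saddle point shows C8-H4 at 1.51 Å, to be set beside C8-H4 at 1.10 Å at the product end of the path.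

Distances tell one side of it, and bond orders tell the other. A word on definitions: bond orders are Wiberg bond orders in the IAO basis and charges are IAO charges, at B3LYP-D3(BJ)/def2-SVP. Counted in this way, O4-H4 has made 63% of its change in bond order at the transition state, and C5-C8 has made 59% of its change in bond order. For the bond to carbon, C8-H4 has made 28% of its change in bond order. Over the whole set, the three forming and breaking bonds have made 50% of their change in bond order on average. As to where the saddle point lies along the path, the blind forecast that the transition state would be central holds: this is a central transition state.

That leaves your question about the height. The convention comes once: what follows is electronic energy at ωB97M-V/def2-TZVP on geometries from B3LYP-D3(BJ)/def2-SVP in the gas phase wherever nothing else is named, with each barrier counted from the minimum at the reactant end of the path. Between its two ends the step has a reaction energy of -11.1 kcal/mol in electronic energy between the minima at the two ends of the path at ωB97M-V/def2-TZVP//B3LYP-D3(BJ)/def2-SVP in the gas phase. The climb to the four-membered ring is a barrier in electronic energy above the minimum at the reactant end of the path at ωB97M-V/def2-TZVP//B3LYP-D3(BJ)/def2-SVP in the gas phase that comes to 77.3 kcal/mol. For this energy, the blind forecast of 55.0 kcal/mol for the barrier in electronic energy above the minimum at the reactant end of the path at ωB97M-V/def2-TZVP//B3LYP-D3(BJ)/def2-SVP in the gas phase was 22.3 kcal/mol too low.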